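I begin with the forecaster's view. It could see the two structures, the bonds that change, the level and the medium. It could see no computed number, and it could not see the saddle point.

I write the step down: `C/[C:1](CC#N)=[S+:4]\[O-:2].C[C:3]#[C:5]Br>>C[C@@:1]1(CC#N)[S:4][O:2][C:3](C)=[C:5]1Br`.

The step drawn here, read from left to right, is a 1,3-dipolar cycloaddition of a sulfine (a thiocarbonyl oxide) to an alkyne.

Partner A is `C/[C:1](CC#N)=[S+:4]\[O-:2]`, which bears C1, O2 and S4, and partner B is `C[C:3]#[C:5]Br`, which bears C3 and C5.

I read the drawing atom by atom. C1 carries a methyl group and a cyanomethyl group. It is double-bonded to S4, and S4 carries O2. C3 carries a methyl group, and C5 carries the bromine. C1-C5 forms. O2-C3 forms. C1-S4 drops to a single bond. The triple bond between C3 and C5 is drawn as a double bond in the product. I count the product ring: C1, C5, C3, O2 and S4, five atoms.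

I follow the forecaster now, and I take the barrier as my starting question. The forecaster reasoned that the cyano group would pull some density away from C1. It thought the dipole would not be especially reactive. It argued that the triple bond would have to bend at both carbons. It judged that an alkyne would be a poorer partner than an alkene. The forecaster concluded that the free-energy climb from the complex would be considerable, and it committed to a figure.

I turn to its geometry. The forecaster pictured C1 as the soft end of the dipole and O2 as the harder end. It reasoned that O2 would form its bond more reluctantly. It expected both forming distances to stay long at the saddle point, with O2-C3 the longer one. It assumed the alkyne would be bent but not yet fully rehybridized. It concluded that the transition state should be central.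

That is the whole forecast. I open the calculation at the saddle point, which has a single imaginary frequency of 399i cm-1. The path runs in one stage.

I measure the carbon-carbon contact, and the optimised structure has a C1-C5 distance of 2.31 Å at the transition state. The forecast of 2.25 Å for C1-C5 came out 0.06 Å too short, which counts as a hit.

The carbon-oxygen contact comes next, at an O2-C3 distance of 2.17 Å. The forecast of 2.48 Å for O2-C3 came out 0.31 Å too long.

For scale I go to the finished ring, with a C1-C5 distance of 1.52 Å at the product end of the path and an O2-C3 distance of 1.36 Å.

Distances are done. I move to the electrons. The bond orders are of Wiberg's kind, in the IAO basis and the charges are IAO charges, at B3LYP-D3(BJ)/def2-SVP.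

I begin with the two new bonds. The bond order of C1-C5 at the transition state, 0.30, and that of O2-C3, 0.27, are about the same. I set that against the whole journey of each bond. C1-C5 has covered 30% of the way to its product bond order at the transition state. O2-C3 has covered 26% of the way to its product bond order. The two forming bonds have made 28% of their change in bond order on average.

The blind forecast that the transition state would be central does not hold: this is an early transition state.

I stay with the alkyne carbons for a moment. On C3 I read a charge of -0.01 e on C3 at the reactant end of the path, then a charge of 0.06 e on C3 at the transition state. On C5 I read a charge of -0.24 e on C5 at the reactant end of the path, then a charge of -0.26 e on C5 at the transition state.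

The orbitals are my next stop. The gap from the HOMO of partner A to the LUMO of partner B at B3LYP-D3(BJ)/def2-SVP, 7.4 eV, is larger than the gap from the HOMO of partner B to the LUMO of partner A at B3LYP-D3(BJ)/def2-SVP, 4.5 eV.

Now the energies, and I fix the convention. The level is B3LYP-D3(BJ)/def2-TZVP//B3LYP-D3(BJ)/def2-SVP in the gas phase and the energies are given in free energy (harmonic, 1 M), unless something else is named; a barrier is counted from the complex of the two partners.

I take the whole step in one view, and the calculation gives a -36.4 kcal/mol reaction energy in free energy (harmonic, 1 M) between the minima at the two ends of the path at B3LYP-D3(BJ)/def2-TZVP//B3LYP-D3(BJ)/def2-SVP in the gas phase.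

Then I open up the climb into what each partner pays and what the contact returns. The 14.4 kcal/mol of electronic energy to distort partner A, the 13.8 kcal/mol of electronic energy to distort partner B and the electronic interaction energy of -15.9 kcal/mol between them add up to the barrier of 12.3 kcal/mol in electronic energy above the separated molecules at B3LYP-D3(BJ)/def2-SVP in the gas phase.

One height remains, and it is the one I came for. The step stands at a barrier of 29.7 kcal/mol in free energy (harmonic, 1 M) above the complex of the two partners at B3LYP-D3(BJ)/def2-TZVP//B3LYP-D3(BJ)/def2-SVP in the gas phase. The blind forecast of 26.0 kcal/mol for the barrier in free energy (harmonic, 1 M) above the complex of the two partners at B3LYP-D3(BJ)/def2-TZVP//B3LYP-D3(BJ)/def2-SVP in the gas phase came out 3.7 kcal/mol too low.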